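`C[O:8][c:7]1cc(O)c(C(=O)/C=C/c2ccc(O)cc2)[cH:9][c:4]1-[c:5]1[cH:1]c(/C=C/C(=O)c2ccc(O)cc2O)cc[c:2]1[OH:6]`

The part that moves is the single bond C4-C5, the link between the pair of benzene rings at the core of this molecule: `C[O:8][c:7]1cc(O)c(C(=O)/C=C/c2ccc(O)cc2)[cH:9][c:4]1-[c:5]1[cH:1]c(/C=C/C(=O)c2ccc(O)cc2O)cc[c:2]1[OH:6]`. Each core ring also carries a side arm built from a ketone and an alkene, and each arm ends in a further benzene ring. On the ring holding C4, the ketone sits directly on the ring, one carbon along from C9. On the ring holding C5, the alkene sits directly on the ring, one carbon along from C1. The far end of the first arm holds one hydroxy group, and the far end of the second holds a pair. The step is the passage of two joined aromatic rings through a common plane. All the shapes and numbers in these notes come from one place. The neural network potential OrbMol v2 yielded energies and coordinates. Now for the atoms flanking the turning bond. Around C4-C5, C7 bears a methoxy group, C9 bears a hydrogen, C2 bears a hydroxy group and C1 bears a hydrogen.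

The drawing leaves a few things open. How far do the rings have to turn to reach the top? Which neighbours meet there, and how tight do they get? Does the link itself stretch, and does the angle at C5 open? What does the whole turn cost, and where does it end up?

Start with the turn itself. At the outset the twist about C4-C5 is about 55°, at the top 0°, at the finish about 55°. At the top the dihedral angle C7-C4-C5-C2 comes to 180°. At the top C7 faces C1 and C9 faces C2. I'm tracking two contacts, each pairing an oxygen with a ring hydrogen. Where C7 passes C1, O8···H1 closes to 1.94 Å at the top. At the top, where C9 meets C2, H9···O6 is down to 1.92 Å. Next, the frame around the link. C4-C5 is 1.50 Å at the top, against 1.49 Å at the outset and 1.49 Å at the finish. The angle C4-C5-C1 is 121° at the outset, 122° at the top and 121° at the finish.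

Now the energies, starting with where the numbers come from. The potential mimics ωB97M-V with def2-TZVPD. Next, the zero point. Counting starts at the first minimum, with gas-phase electronic energy. The turn costs a climb of 7.5 kcal/mol to the saddle point. The barrier belongs to a single initial conformer. The end lies at 0.0 kcal/mol against the start, which counts as level. One last caveat for later reading. A second flat form, C7 beside C2, was left out.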